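This case starts at the reactant end of the path, where two separate molecules stand: the azide `N#Cc1cccc([N:7]=[N+:6]=[N-:5])c1` and the alkyne `C[C:9]#[C:4]C(F)F`. The reaction as drawn is `N#Cc1cccc([N:7]=[N+:6]=[N-:5])c1.C[C:9]#[C:4]C(F)F>>C[c:9]1[n:7](-c2cccc(C#N)c2)[n:6][n:5][c:4]1C(F)F`. As drawn, from left to right, this step is a 1,3-dipolar cycloaddition of an azide to an alkyne.

The azide is a chain of three nitrogen atoms, N7, N6 and N5. N7 carries a benzene ring, and that ring bears a cyano group in the meta position. N6, in the middle, has the formal positive charge as drawn, and N5, at the free end, has the formal negative charge. In the alkyne, the two carbons of the triple bond are C9 and C4: C9 bears a methyl group and C4 a difluoromethyl group. The two ends of the alkyne differ, and so do the two ends of the azide. The drawing pairs N7 with C9 and N5 with C4.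

Comparing the two sides of the drawing, two bonds form, N7-C9 and N5-C4. Every atom of the two reactants is found again in the product `C[c:9]1[c:4](C(F)F)[n:5][n:6][n:7]1-c1cccc(C#N)c1`, which has a five-membered ring of N7, N6, N5, C4 and C9. In that ring the aryl group stands on N7, the methyl group on C9 and the difluoromethyl group on C4. N7-N6, N6-N5 and C9-C4 are ring bonds as drawn. The benzene ring and its cyano group are drawn alike on both sides.

Two conventions apply to the numbers. What follows is electronic energy at B3LYP-D3(BJ)/def2-SVP in the gas phase, with each barrier counted from the complex of the two partners, wherever nothing else is named. The bond orders are of Wiberg's kind, in the IAO basis and the charges are IAO charges. The path has a single stage.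

What distances separate N7 from C9 and N5 from C4? 4% of the way along the stretch of the path in which the bonds change, the electronic energy at B3LYP-D3(BJ)/def2-SVP in the gas phase lies 17.2 kcal/mol above the complex of the two partners; N7-C9 measures 2.52 Å (bond order 0.07), N5-C4 measures 2.43 Å (0.08).

Where does the transition state lie? At the transition state the two forming bonds stand, on average, at 21% of their change in bond order; under 40% counts as early and over 60% as late, so it is early; the per cent of the stretch measures something else, the place on the way.

How high is the barrier? The calculation returns a barrier that comes to 22.1 kcal/mol in electronic energy above the complex of the two partners at B3LYP-D3(BJ)/def2-SVP in the gas phase. Beside it stands a barrier that comes to 25.1 kcal/mol in electronic energy above the complex of the two partners at ωB97M-V/def2-TZVP//B3LYP-D3(BJ)/def2-SVP in the gas phase.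

Back on the path, what do N7-C9 and N5-C4 show at the next point? 28% of the way along the stretch of the path in which the bonds change, the electronic energy at B3LYP-D3(BJ)/def2-SVP in the gas phase lies 22.1 kcal/mol above the complex of the two partners; N7-C9 measures 2.30 Å (bond order 0.23), N5-C4 measures 2.09 Å (0.32). The point at 28% of that stretch is not the path's end: its energy stands 85.6 kcal/mol above the minimum at the product end of the path. The step as a whole carries a reaction energy that comes to -63.5 kcal/mol in electronic energy between the minima at the two ends of the path at B3LYP-D3(BJ)/def2-SVP in the gas phase.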